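`CCC[C:6]#[N+:5][S-:7].c1coc([C:3]#[CH:9])c1`

The propyl group sits on C6. C6 is triple-bonded to N5, which bears the formal plus charge, and N5 carries S7, which bears the formal minus charge. On the alkyne, C3 bears the furan ring and C9 carries the terminal hydrogen. I write the step down: `CCC[C:6]#[N+:5][S-:7].c1coc([C:3]#[CH:9])c1>>CCC[c:6]1[n:5][s:7][c:3](-c2ccco2)[cH:9]1`.

As drawn, from left to right, this step is a 1,3-dipolar cycloaddition of a nitrile sulfide to an alkyne.

Two bonds must form: C6-C9 and S7-C3. The product has a ring of five atoms, with the propyl group on C6 and the furan ring on C3. That settles the structures. Now the levels.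

The saddle point and the minima on both sides were optimised at B3LYP-D3(BJ)/def2-SVP. Every other level is a single point on those geometries. What is open? How high is the barrier at each level? How far apart are the numbers for this saddle point? And what does each level give for the reaction energy? Barriers are counted from the separated molecules; unless something else is named they are given in electronic energy, in the gas phase, at B3LYP-D3(BJ)/def2-SVP.

I take the shifts before the barriers. I keep the geometries fixed and go through the levels by their names. I start by keeping the basis set and shortening the name of the functional. In electronic energy in the gas phase, the change from B3LYP-D3(BJ)/def2-SVP to B3LYP/def2-SVP//B3LYP-D3(BJ)/def2-SVP raises the barrier, counted from the separated molecules, by 6.7 kcal/mol.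

Now I return to the functional of the geometry and change the basis set alone. In electronic energy in the gas phase, the change from B3LYP-D3(BJ)/def2-SVP to B3LYP-D3(BJ)/6-31G(d)//B3LYP-D3(BJ)/def2-SVP moves the barrier, counted from the separated molecules, by 0.7 kcal/mol, which counts as about the same.

Next I keep the basis set and change the functional. In electronic energy in the gas phase, the change from B3LYP-D3(BJ)/def2-SVP to PBE0-D3(BJ)/def2-SVP//B3LYP-D3(BJ)/def2-SVP moves the barrier, counted from the separated molecules, by 0.4 kcal/mol, which counts as about the same.

Now both parts of the name change. In electronic energy in the gas phase, the change from B3LYP-D3(BJ)/def2-SVP to ωB97M-V/def2-TZVP//B3LYP-D3(BJ)/def2-SVP raises the barrier, counted from the separated molecules, by 4.7 kcal/mol.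

One level remains. In electronic energy in the gas phase, the change from B3LYP-D3(BJ)/def2-SVP to ωB97X-D/def2-TZVP//B3LYP-D3(BJ)/def2-SVP raises the barrier, counted from the separated molecules, by 7.0 kcal/mol.

Those are the shifts. Now the barriers themselves, in the same order, with the geometry's own level at the head. With the saddle point and the minima on both sides kept as optimised at B3LYP-D3(BJ)/def2-SVP, the barrier in electronic energy above the separated molecules in the gas phase comes to 5.8 kcal/mol at B3LYP-D3(BJ)/def2-SVP, 12.5 kcal/mol at B3LYP/def2-SVP, 6.5 kcal/mol at B3LYP-D3(BJ)/6-31G(d), 5.4 kcal/mol at PBE0-D3(BJ)/def2-SVP, 10.5 kcal/mol at ωB97M-V/def2-TZVP and 12.8 kcal/mol at ωB97X-D/def2-TZVP.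

That leaves the product side of the step. In the calculation I begin with a reaction energy in electronic energy between the separate, relaxed molecules of the two sides at B3LYP-D3(BJ)/def2-SVP in the gas phase that comes to -82.2 kcal/mol. Beside it I set a reaction energy in electronic energy between the separate, relaxed molecules of the two sides at B3LYP/def2-SVP//B3LYP-D3(BJ)/def2-SVP in the gas phase that comes to -74.3 kcal/mol. Then comes a reaction energy in electronic energy between the separate, relaxed molecules of the two sides at B3LYP-D3(BJ)/6-31G(d)//B3LYP-D3(BJ)/def2-SVP in the gas phase that comes to -82.5 kcal/mol. I write down a reaction energy in electronic energy between the separate, relaxed molecules of the two sides at PBE0-D3(BJ)/def2-SVP//B3LYP-D3(BJ)/def2-SVP in the gas phase that comes to -92.4 kcal/mol. The next entry is a reaction energy in electronic energy between the separate, relaxed molecules of the two sides at ωB97M-V/def2-TZVP//B3LYP-D3(BJ)/def2-SVP in the gas phase that comes to -86.4 kcal/mol. I close with a reaction energy in electronic energy between the separate, relaxed molecules of the two sides at ωB97X-D/def2-TZVP//B3LYP-D3(BJ)/def2-SVP in the gas phase that comes to -84.9 kcal/mol.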